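`FC(F)(F)[C@@H:8]([CH:9]=[CH2:5])[CH2:3][C:6](c1ccccc1)=[CH2:1]`

A: A trifluoromethyl group sits on C8 and a phenyl group on C6, in the step `FC(F)(F)[C@@H:8]([CH:9]=[CH2:5])[CH2:3][C:6](c1ccccc1)=[CH2:1]>>FC(F)(F)/[CH:8]=[CH:9]/[CH2:5][CH2:1][C:6](c1ccccc1)=[CH2:3]`.

B: And the reacting atoms around those two groups?

A: C8 carries a vinyl unit, C9 and C5, and is joined through C3 to C6, whose methylene end is C1. C5-C1 forms and C8-C3 breaks. C9-C8 rises to a double bond and C3-C6 rises to a double bond, while C5-C9 drops to a single bond and C6-C1 drops to a single bond.

A: The step drawn here, read from left to right, is a Cope rearrangement.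

A: At the transition state the reacting atoms form a ring of six atoms, a chair.

B: How high is that saddle point, and does the answer change with the kind of energy, the level or the medium?

A: Barriers are counted from the reactant at its lowest located minimum; unless something else is named they are given in electronic energy, in the gas phase, at ωB97M-V/def2-TZVP//B3LYP-D3(BJ)/def2-SVP. On that footing the calculation gives a 36.7 kcal/mol barrier in electronic energy above the reactant at its lowest located minimum at ωB97M-V/def2-TZVP//B3LYP-D3(BJ)/def2-SVP in the gas phase.

B: Now add the vibrations. What comes with zero-point energy?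

A: That correction brings a 36.6 kcal/mol barrier in electronic energy with zero-point energy above the reactant at its lowest located minimum at ωB97M-V/def2-TZVP//B3LYP-D3(BJ)/def2-SVP in the gas phase.

B: And enthalpy?

A: The enthalpy of activation is the enthalpy difference between the saddle point and the reactant, with the zero-point and thermal terms included. The step carries a 35.8 kcal/mol barrier in enthalpy above the reactant at its lowest located minimum at ωB97M-V/def2-TZVP//B3LYP-D3(BJ)/def2-SVP in the gas phase.

B: Free energy?

A: The harmonic treatment yields a 38.2 kcal/mol barrier in free energy (harmonic, 1 atm) above the reactant at its lowest located minimum at ωB97M-V/def2-TZVP//B3LYP-D3(BJ)/def2-SVP in the gas phase. Seen from the geometry's own level, going from electronic energy to free energy (harmonic, 1 atm) at B3LYP-D3(BJ)/def2-SVP in the gas phase raises the barrier, counted from the reactant at its lowest located minimum, by 1.5 kcal/mol.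

B: What about the low modes?

A: With those handled separately, the calculation arrives at a 37.7 kcal/mol barrier in free energy (low modes after Grimme, 1 atm) above the reactant at its lowest located minimum at ωB97M-V/def2-TZVP//B3LYP-D3(BJ)/def2-SVP in the gas phase.

B: And the standard state?

A: With the other standard state, the harmonic route gives a 38.2 kcal/mol barrier in free energy (harmonic, 1 M) above the reactant at its lowest located minimum at ωB97M-V/def2-TZVP//B3LYP-D3(BJ)/def2-SVP in the gas phase, and the low-mode route gives a 37.7 kcal/mol barrier in free energy (low modes after Grimme, 1 M) above the reactant at its lowest located minimum at ωB97M-V/def2-TZVP//B3LYP-D3(BJ)/def2-SVP in the gas phase.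

B: Back to the bare electronic energy, then: same geometries, other levels. What does each give?

A: Keeping the structures of the saddle point and of the minima on both sides as B3LYP-D3(BJ)/def2-SVP gave them, the barrier in electronic energy above the reactant at its lowest located minimum in the gas phase is 30.2 kcal/mol at B3LYP-D3(BJ)/def2-SVP, 30.3 kcal/mol at B3LYP/6-31G(d), 28.1 kcal/mol at PBE0-D3(BJ)/def2-SVP, 35.1 kcal/mol at ωB97X-D/6-311+G(d,p) and 36.7 kcal/mol at ωB97M-V/def2-TZVP.

B: And each against the geometry's own level?

A: Set against B3LYP-D3(BJ)/def2-SVP, B3LYP/6-31G(d)//B3LYP-D3(BJ)/def2-SVP moves the barrier, counted from the reactant at its lowest located minimum, by 0.1 kcal/mol, which counts as about the same, both in electronic energy in the gas phase. Next, set against B3LYP-D3(BJ)/def2-SVP, PBE0-D3(BJ)/def2-SVP//B3LYP-D3(BJ)/def2-SVP lowers the barrier, counted from the reactant at its lowest located minimum, by 2.1 kcal/mol, both in electronic energy in the gas phase. Then, set against B3LYP-D3(BJ)/def2-SVP, ωB97X-D/6-311+G(d,p)//B3LYP-D3(BJ)/def2-SVP raises the barrier, counted from the reactant at its lowest located minimum, by 4.8 kcal/mol, both in electronic energy in the gas phase.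

B: What do the continuum solvents do?

A: Going from the gas phase to a conductor-like polarizable continuum model of toluene at B3LYP-D3(BJ)/def2-SVP, in electronic energy, moves the barrier, counted from the reactant at its lowest located minimum, by 0.0 kcal/mol, which counts as about the same, and going from the gas phase to the SMD (solvation model based on density) continuum model of toluene at B3LYP-D3(BJ)/def2-SVP, in electronic energy, lowers the barrier, counted from the reactant at its lowest located minimum, by 1.4 kcal/mol. Likewise, going from the gas phase to a conductor-like polarizable continuum model of acetonitrile at B3LYP-D3(BJ)/def2-SVP, in electronic energy, moves the barrier, counted from the reactant at its lowest located minimum, by 0.1 kcal/mol, which counts as about the same, and going from the gas phase to the SMD (solvation model based on density) continuum model of acetonitrile at B3LYP-D3(BJ)/def2-SVP, in electronic energy, lowers the barrier, counted from the reactant at its lowest located minimum, by 1.4 kcal/mol.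

B: Where does the step lead?

A: It ends with a reaction energy of -0.2 kcal/mol in electronic energy between the minima at the two ends of the path at B3LYP-D3(BJ)/def2-SVP in the gas phase. The step shows a reaction energy of 0.4 kcal/mol in electronic energy between the minima at the two ends of the path at ωB97M-V/def2-TZVP//B3LYP-D3(BJ)/def2-SVP in the gas phase.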